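Question: which bonds change when peracetic acid epoxidises this vinyl ketone, and how high is the barrier of the step?

Answer: the groups on the reacting atoms can be read off the drawing, `CC(C)C(=O)[CH:5]=[CH2:10].C[C:9](=[O:3])[O:8][OH:4]>>CC(C)C(=O)[C@@H:5]1[CH2:10][O:4]1.C[C:9]([OH:3])=[O:8]`. C5 is the inner carbon of the alkene; it bears one hydrogen and the ketone carbonyl, whose other substituent is an isopropyl group. C10 is the terminal methylene end of the same double bond and bears two hydrogens. In the peracid, a methyl group sits on C9, the carbonyl carbon, and C9 also bears the doubly bonded O3 and the singly bonded O8. O8 is joined to O4, and O4 carries H4, so the peroxide link ends in a hydroxyl group.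

Now compare the two sides of the reaction. The product `CC(C)C(=O)[C@@H:5]1[CH2:10][O:4]1` has a three-membered ring of two carbons and one oxygen, and one ring carbon carries the ketone carbonyl. The oxygen of that ring is O4, so C10-O4 forms and C5-O4 forms, and C10-C5 drops to a single bond. The other product, `C[C:9](=[O:8])[OH:3]`, is acetic acid, and its hydroxyl hydrogen is H4. Hence O4-H4 breaks and H4-O3 forms, and C9-O3 drops to a single bond. O4-O8 breaks as well, and O8-C9 rises to a double bond. The two oxygens on C9 have thus swapped roles. The ketone carbonyl and the isopropyl group come through unchanged. How high the barrier stands is a question for the calculation.

Each number in a solvent rests on single points at the gas-phase geometries, in electronic energy at B3LYP-D3(BJ)/def2-SVP, and is set against the gas phase; the barrier is counted from the complex of the two partners; up to 0.5 kcal/mol counts as about the same. The calculation gives this step a barrier of 20.1 kcal/mol in the gas phase. In the conductor-like model acetonitrile lowers the barrier by 0.8 kcal/mol and toluene lowers it by 0.4 kcal/mol: the second counts as about the same as in the gas phase. In SMD acetonitrile lowers the barrier by 0.3 kcal/mol and toluene lowers it by 0.1 kcal/mol: both count as about the same as in the gas phase. Which of the two continuum models is used, the conductor-like one or SMD, moves the barrier by no more than 0.5 kcal/mol for either solvent. Charges are IAO charges. The named atoms are, as drawn, the alkene carbons C5 and C10 and, in the peracid, C9, O3, O8, O4 and H4; at them C10-O4, C5-O4 and H4-O3 form, O4-H4 and O4-O8 break, C10-C5 and C9-O3 each drop to a single bond, and O8-C9 rises to a double bond. Signs aside, the named atoms bear about as much charge at the transition state as at the reactant end of the path. Take 100 steps computed alike whose named atoms bear about as much charge, signs aside, at the transition state: acetonitrile in the conductor-like model lowers the barrier in 54 of them, leaves it about the same in 33 and raises it in 13; this step is among the 54 with the lower barrier; in SMD acetonitrile leaves this step's barrier about the same.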